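`C/[N+:7]([CH2-:2])=[CH:5]/[C:9](C)=O.CCO[C:3]#[CH:4]`

Two bonds have to be made, C5-C4 and C2-C3, and none of the drawn bonds breaks. The reaction as drawn is `C/[N+:7]([CH2-:2])=[CH:5]/[C:9](C)=O.CCO[C:3]#[CH:4]>>CCO[C:3]1=[CH:4][C@H:5]([C:9](C)=O)[N:7](C)[CH2:2]1`. As drawn, from left to right, this step is a 1,3-dipolar cycloaddition of an azomethine ylide to an alkyne.

Take the two partners one at a time. In `[CH2-:2]/[N+:7](C)=[CH:5]\[C:9](C)=O`, C2 is drawn with a minus sign and N7 with a plus sign, and N7 also bears a methyl group. C5 is doubly bonded to N7, carries a hydrogen, and holds the acetyl group through C9. In `[CH:4]#[C:3]OCC`, C3 bears the ethoxy group, C4 bears a hydrogen, and the two carbons are triply bonded to each other.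

Now the other side of the arrow, `CCO[C:3]1=[CH:4][C@H:5]([C:9](C)=O)[N:7](C)[CH2:2]1`. C2, C3, C4, C5 and N7 make up its ring, and C4-C3 is a double bond there, while C5-N7 has dropped to a single bond. The ethoxy group stays on C3, and the acetyl group stays on C5. C5-C9 and C2-N7 are drawn as single bonds on both sides of the arrow.

Throughout, the level is B3LYP-D3(BJ)/def2-SVP in the gas phase, the energies are given in electronic energy and a barrier is counted from the complex of the two partners, unless something else is named. Alongside this, by bond order is meant the Wiberg bond order in the IAO basis, by charge the IAO charge.

The atoms to watch are C5 and C4 as one pair, C2 and C3 as the other. How far apart do these pairs stand at a point near the start of the stretch in which the bonds change? In the calculation, the point at 2% of the stretch of the path in which the bonds change has an electronic energy at B3LYP-D3(BJ)/def2-SVP in the gas phase of 7.1 kcal/mol above the complex of the two partners, with 2.83 Å for C5-C4 (bond order 0.05), 2.63 Å for C2-C3 (0.07).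

How high is the barrier? The climb comes out as a 10.4 kcal/mol barrier in electronic energy above the complex of the two partners at B3LYP-D3(BJ)/def2-SVP in the gas phase, beside an 11.3 kcal/mol barrier in electronic energy above the complex of the two partners at ωB97M-V/def2-TZVP//B3LYP-D3(BJ)/def2-SVP in the gas phase.

Where does the transition state lie? The transition state lies at 27% of the stretch of the path in which the bonds change. Its shape is s-cis, with the oxygen of the carbonyl group on C5 on the same side of its bond to C5 as the double bond to N7.

How far have the bond changes come at that transition state? Judged by how far the bond changes have come at the transition state, 21% on average (under 40% early, over 60% late), the transition state is early; the per cent of the stretch says where it lies on the way, which is another measure. Along the path the bonds change in one stage.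

And at a point near the other end of that stretch, what lengths and bond orders do C5-C4 and C2-C3 have? The computed path has this: the point at 96% of the stretch of the path in which the bonds change has an electronic energy at B3LYP-D3(BJ)/def2-SVP in the gas phase of 46.9 kcal/mol below the complex of the two partners, with 1.74 Å for C5-C4 (bond order 0.88), 1.53 Å for C2-C3 (0.96). From the point at 96% of that stretch the energy has 17.5 kcal/mol yet to fall to the minimum at the product end of the path. The step has a reaction energy that comes to -64.4 kcal/mol in electronic energy between the minima at the two ends of the path at B3LYP-D3(BJ)/def2-SVP in the gas phase.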